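On seeing `[H]/N=[C:6](\[C:1](N)=O)[NH:5][C:2](=O)N=C`, the forecaster pictured the step as a four-centre rearrangement. It reasoned that the carbamoyl carbon would be handed across a small ring of reacting atoms while the molecule splits in two.

What do the drawn structures require? C1 carries an amino group and an oxygen and is bonded to C6. C6 is bonded to N5, and N5 to the carbonyl carbon C2. In the step C1-C6 breaks, N5-C2 breaks, and C2-C1 forms. The two fragments are `C=NC(=O)C(N)=O` and `N=C=N`. The reacting atoms form a ring of four atoms at the transition state.

How costly should that be? The forecaster argued that a migrating carbon would have to bridge two centres with poor overlap. It reasoned that C2 would have to accept the incoming group while giving up its nitrogen. The forecaster thought that the substituents on C1 would steady it during the transfer, and that the oxygen on C2 would help that carbon to tolerate partial bonding to two groups. The barrier was therefore expected to be eased by these groups and still to remain costly.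

What should the saddle point look like? The forecaster expected the new carbon-carbon bond to be only partly made there. It expected the bond from C2 to nitrogen to be stretched beyond an ordinary amide bond without being cleaved. The forecaster judged that making and breaking would be roughly balanced, so that the transition state should be central.

Now the geometry. The optimised saddle point has a single imaginary frequency of 751i cm-1, and in it the new bond appears as C2-C1 at 1.98 Å at the transition state. On this distance, the forecast of 2.05 Å for C2-C1 came out 0.07 Å too long, which counts as a hit.

The next question is the bond to nitrogen. It starts as N5-C2 at 1.37 Å at the reactant end of the path and is found as N5-C2 at 1.59 Å at the transition state. The forecast of 1.72 Å for N5-C2 came out 0.13 Å too long, which counts as a hit.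

The third bond had no guessed length. The calculation finds C1-C6 at 1.55 Å at the reactant end of the path and then C1-C6 at 2.23 Å at the transition state.

How far has each bond come? A convention is needed here: by bond order is meant the Wiberg bond order in the IAO basis, by charge the IAO charge, at B3LYP-D3(BJ)/def2-SVP. By that count C2-C1 has covered 48% of the way to its product bond order at the transition state, and N5-C2 has covered 41% of the way to its product bond order. For the bond from C1 to the amidine carbon, C1-C6 has covered 78% of the way to its product bond order. Over the set, on average the three forming and breaking bonds stand at 56% of their change in bond order. Concerning the place of the saddle point on the path, the blind forecast that the transition state would be central holds: the saddle point is central.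

What remains is the height. For the energies, barriers are counted from the minimum at the reactant end of the path; unless something else is named they are given in electronic energy, in the gas phase, at ωB97M-V/def2-TZVP//B3LYP-D3(BJ)/def2-SVP. The products lie at a reaction energy of 18.4 kcal/mol in electronic energy between the minima at the two ends of the path at ωB97M-V/def2-TZVP//B3LYP-D3(BJ)/def2-SVP in the gas phase. The climb to the four-membered ring comes out as an 88.6 kcal/mol barrier in electronic energy above the minimum at the reactant end of the path at ωB97M-V/def2-TZVP//B3LYP-D3(BJ)/def2-SVP in the gas phase. Against that figure, the blind forecast of 44.0 kcal/mol for the barrier in electronic energy above the minimum at the reactant end of the path at ωB97M-V/def2-TZVP//B3LYP-D3(BJ)/def2-SVP in the gas phase came out 44.6 kcal/mol too low.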